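`CC[C:6](C)=[N+:8]=[N-:3].NC(=O)[CH:5]=[CH2:2]`

Which bonds must be made and which must be broken among the labelled atoms C6, N8, N3, C5 and C2 in `CC[C:6](C)=[N+:8]=[N-:3].NC(=O)[CH:5]=[CH2:2]>>CC[C@@:6]1(C)[N:8]=[N:3][C@H:5](C(N)=O)[CH2:2]1`?

The step drawn here, read from left to right, is a 1,3-dipolar cycloaddition of a diazo compound to an alkene.

Two bonds form, C6-C2 and N3-C5. Nothing breaks as drawn: C6-N8 drops to a single bond, and C2-C5 drops to a single bond. N8-N3 is drawn as a double bond on both sides of the arrow.

What does each molecule bring to these bonds? The diazo compound `CC[C:6](C)=[N+:8]=[N-:3]` holds a chain of three atoms, C6, N8 and N3, joined by two double bonds. N8 carries the formal positive charge and the terminal N3 carries the formal negative charge. C6 bears a methyl group and an ethyl group and has no hydrogen. The alkene `[CH2:2]=[CH:5]C(N)=O` has its double bond between C5 and C2. C5 bears one hydrogen and the amide group, and C2 is the methylene end, with two hydrogens.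

Which end meets which? C6, the carbon with the two alkyl groups, meets the methylene end C2. The terminal nitrogen N3 meets C5, the carbon with the amide group.

What is new on the right of the arrow? The product `CC[C@:6]1(C)[CH2:2][C@@H:5](C(N)=O)[N:3]=[N:8]1` has a ring of five atoms, made up of C6, N8, N3, C5 and C2, and it carries no formal charges. C6 now bears its methyl and ethyl groups, N8 and C2. C5 now bears its hydrogen, the amide group, N3 and C2. Both carbons are drawn as stereocentres.

Both barriers are electronic energies in the gas phase, counted from the complex of the two partners, on geometries from B3LYP-D3(BJ)/def2-SVP. From the separated molecules this step's barrier at B3LYP-D3(BJ)/def2-SVP reads 0.5 kcal/mol; they first bind to a complex 8.2 kcal/mol below them, and from that complex the barriers here are counted. The depth of the complex is no sharp number here: in a double-zeta basis close partners borrow each other's basis functions, and that lowers both the complex and the transition state by a few kcal/mol against the separated molecules.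

This step's barrier reads 8.7 kcal/mol at B3LYP-D3(BJ)/def2-SVP and 9.8 kcal/mol at ωB97M-V/def2-TZVP, a move by +1.1 kcal/mol. That move has a median of +2.0 kcal/mol in its class (674 steps computed alike) and runs from +1.0 kcal/mol to +3.0 kcal/mol in eight of ten: this step lies inside that span. A next step of this class computed alike: its barrier at B3LYP-D3(BJ)/def2-SVP plus the class's median, give or take 1.0 kcal/mol, is what to expect at ωB97M-V/def2-TZVP: it held in eight of ten or more of these steps. On this step itself 8.7 kcal/mol with the median added gives 10.7 kcal/mol, 0.9 kcal/mol from the 9.8 kcal/mol at ωB97M-V/def2-TZVP: within that allowance; without the median added the miss is 1.1 kcal/mol; this step is one of the 674 steps counted.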